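`C/[CH:6]=[C:5](\N)[CH:7]=O`

A: What does one group on C5 do to the barrier of a ring closure in which C5 itself takes up a hydrogen?

B: Draw the two reactants.

A: The amino member is `C/[CH:6]=[C:5](\N)[CH:7]=O`, the hydroxy member is `C/[CH:6]=[C:5](\O)[CH:7]=O`. They differ in the group on C5 and in nothing else. In each reactant C5 is double-bonded to C6 and carries the aldehyde carbon C7, which holds H7.

B: And the products?

A: `C[CH:6]1[C:7](=O)[CH:5]1N` and `C[C@@H:6]1[C:7](=O)[C@@H:5]1O`, each a three-membered ring of C5, C6 and C7. C7-C6 forms, C5-H7 forms, C7-H7 breaks, and C5-C6 drops to a single bond. The varied group sits on an atom that gains a bond.

B: The reacting atoms at the saddle point?

A: A ring of four atoms in both members. The open questions: how high is each barrier, and how far has each changing bond come at the saddle point?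

B: Conventions before any energy.

A: For everything below, the level is B3LYP-D3/TZVP in the gas phase and the energies are given in electronic energy, unless something else is named; a barrier is counted from the reactant as the data set optimised it on its own. The energies are the RGD1 data set's own, at B3LYP-D3/TZVP; the set assigned each saddle point to its reaction with a trained classifier and reports no path followed from any of them at a DFT level; bond orders and charges are ours, at B3LYP-D3(BJ)/def2-SVP on the data set's geometries.

B: Then the barriers.

A: In the calculation, from the amino member to the hydroxy member the barrier in electronic energy at B3LYP-D3/TZVP in the gas phase (above the reactant as the data set optimised it on its own) goes up by 15.3 kcal/mol, from 77.4 kcal/mol to 92.7 kcal/mol.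

B: What do bond order and charge mean here?

A: Throughout, by bond order is meant the Wiberg bond order in the IAO basis, by charge the IAO charge, at B3LYP-D3(BJ)/def2-SVP on the data set's geometries.

B: The group stands on C5. I ask about C5-H7 next.

A: On that bond: C5-H7 has made 26% of its change in bond order at the transition state of the amino member, and C5-H7 has made 31% of its change in bond order at the transition state of the hydroxy member.

B: What charge sits on C5 and on H7?

A: For the carbon, the charge on C5 at the transition state of the amino member, 0.10 e, is more negative than that at the transition state of the hydroxy member, 0.19 e. For the hydrogen, the charge on H7 at the transition state of the hydroxy member, 0.14 e, is more positive than that at the transition state of the amino member, 0.11 e.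

B: Now the bond that closes the ring, C7-C6.

A: Computed side by side, the share of its change in bond order that C7-C6 has made at the transition state of the amino member, 81%, is larger than that at the transition state of the hydroxy member, 68%.

B: How does it stand against the other bonds within each member?

A: In the amino member, at the transition state of the amino member, C7-C6 is further along than C5-H7, and C7-C6 is further along than C7-H7 at the transition state of the amino member. In the hydroxy member, at the transition state of the hydroxy member, C5-H7 is less advanced than C7-C6, and at the transition state of the hydroxy member, C7-H7 is less advanced than C7-C6.

B: What about the remaining quantities?

A: For those, the two members are about the same in the share of its change in bond order that C7-H7 has made, the charge on C7 and the charge on C6, all at the transition state. On position, the transition state is central in both members.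

B: And the two product sides?

A: Between reactant and product, the reaction energy in electronic energy at B3LYP-D3/TZVP in the gas phase (between the molecules of the two sides, each as the data set optimised it on its own) for the amino member, 30.1 kcal/mol, is lower than that for the hydroxy member, 36.1 kcal/mol.

B: Does the share of C7-C6 go along with the barrier in this pair?

A: In this pair the lower barrier in electronic energy at B3LYP-D3/TZVP in the gas phase goes with the larger share of its change in bond order that C7-C6 has made at the transition state.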